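This case is a single step: `FC(F)(CO[C@]([O-:5])([C@@H]1CO[C@@H](N1C(=O)c1ccc(-c2ccccc2OC)cc1)C(C)(C)C)[NH2+:10]CCC)F.[O:6]=[c:2]1cccc[nH:8]1>>c1c(-c2ccc(C(=O)N3[C@H]([C@@](OCC(F)(F)F)([NH:10]CCC)[OH:5])CO[C@@H]3C(C)(C)C)cc2)c(ccc1)OC.[n:8]1cccc[c:2]1[OH:6]`. The forecaster pictured the pyridone as a two-point shuttle across the substrate. It reasoned that the substrate was a high-energy species with a bare alkoxide next to an ammonium centre on one carbon. It argued that neutralising those charges would give a large driving force even after paying for the less favourable tautomer of the shuttle. The forecaster judged that the transfer should need scant heavy-atom motion. The forecaster inferred its barrier from those two arguments. The forecaster reasoned that the alkoxide oxygen O5 was the strongest base present. It thought the proton on N8 fairly acidic. It expected N8-H8 to be well stretched at the transition state, with H8 largely on O5. H10 should sit near the middle of its transfer, since the developing pyridonate oxygen O6 should attract it strongly.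

The step is a proton relay through 2-pyridone that turns a zwitterionic tetrahedral adduct into the neutral one. In the substrate N10 carries a positive formal charge and O5 a negative one, and both are attached to the same carbon. That carbon also bears the trifluoroethoxy group and a five-membered ring with one ring oxygen and one ring nitrogen. The ring nitrogen carries a benzoyl group with a methoxyphenyl ring on it, and a tert-butyl group stands on the ring carbon between the two ring heteroatoms. In the pyridone H8 stands on the ring nitrogen N8, and O6 is double-bonded to C2. The new bonds are O5-H8 and H10-O6; N10-H10 and N8-H8 break. In the products N10 is neutral, and O6 is a hydroxyl group on C2 of a pyridine ring.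

The neural network potential OrbMol v2 supplied coordinates and energies. Throughout, gas-phase free energy (1 atm, 298 K, Grimme's treatment of low modes) is meant, counted from the reactant-side minimum, unless noted; at the start of the path the molecules form one complex. For this step the computation shows a barrier of 1.4 kcal/mol. The blind forecast of 4.0 kcal/mol for the barrier came out 2.6 kcal/mol too high. The overall balance is a reaction energy of -2.8 kcal/mol from start to end of the path, where the products stay together as one complex. At this level, and from complex to complex, the driving force is smaller than the forecaster expected. A single starting conformer stands behind the barrier.

Now the geometry. The reactant side has an N10-H10 separation of 1.04 Å at the reactant end of the path and an N8-H8 distance of 1.05 Å at the path's start. The saddle point has O5-H8 of length 1.15 Å in the transition state and an N8-H8 distance of 1.34 Å at the saddle point. The forecast of 1.45 Å for N8-H8 ended up 0.11 Å too long. For the bonds at that point, bond orders are of Wiberg's kind, taken from GFN2-xTB. The bonds around H8 stand at O5-H8 with a bond order of 0.50 at the transition state and N8-H8 with a bond order of 0.37. The carbon-oxygen bond of the pyridone appears as O6-C2 with a bond order of 1.38. The remaining proton is H10. Its bonds show N10-H10 with a bond order of 0.68 and H10-O6 with a bond order of 0.20. Its two distances in the optimised structure are an N10-H10 distance of 1.11 Å in the transition structure and an H10-O6 distance of 1.47 Å in the transition state. The forecast of 1.35 Å for H10-O6 turned out 0.12 Å too short. The potential stands in for ωB97M-V in def2-TZVPD. To agree with DFT on steps of this kind, the energy of the saddle point was lowered by three tenths of a kcal/mol.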